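The acetoxymethyl member: `CC[B:4](CC)[CH2:2][C:6](COC(C)=O)=[O:7]>>CC[B:4](CC)[O:7][C:6](COC(C)=O)=[CH2:2]`

The 4-pyridyl member: `CC[B:4](CC)[CH2:2][C:6](c1ccncc1)=[O:7]>>CC[B:4](CC)[O:7][C:6](c1ccncc1)=[CH2:2]`

Each of the two reactions drawn here, read from left to right, is a 1,3-shift of boron from carbon to oxygen in an alpha-boryl ketone.

One group is all that differs between the two structures: the substituent on C6. In the acetoxymethyl member, C6 carries a methylene bonded to the ester oxygen of an acetate; in the 4-pyridyl member, C6 is bonded directly to a six-membered pyridine ring, at the ring carbon opposite the ring nitrogen. The rest is shared. Each reactant is a ketone whose carbonyl is made of C6 and O7. C2 is a methylene joined to C6 and to B4, and B4 carries two ethyl groups, which stay on boron throughout. In both reactions B4-O7 forms and B4-C2 breaks, so boron ends up on the oxygen of the chain C2, C6, O7. In the same drawing, C6-O7 drops to a single bond and C2-C6 rises to a double bond. The changed group stands on C6, the middle atom of that chain: C6 is bonded to both C2 and O7, the atoms that lose and gain boron, and it keeps all three of its neighbours. Each product is a diethylboron enolate, with a terminal methylene at C2 double-bonded to C6, O7 linking C6 to B4, and the acetoxymethyl or 4-pyridyl group still on C6.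

The geometries come from B3LYP-D3(BJ)/def2-SVP for both levels; both members' barriers are counted from the reactant at its lowest located minimum; two barriers that lie 1.0 kcal/mol or less apart count as too close to call; the numbers compared are electronic energies in the gas phase.

At B3LYP/def2-SVP, the acetoxymethyl member has a barrier of 12.0 kcal/mol and the 4-pyridyl member one of 9.3 kcal/mol: the two lie 2.7 kcal/mol apart, and the 4-pyridyl member has the lower barrier.

At B3LYP-D3(BJ)/def2-SVP the barrier is 14.0 kcal/mol for the acetoxymethyl member and 9.0 kcal/mol for the 4-pyridyl member; the 4-pyridyl member's is the lower by 5.0 kcal/mol.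

The barriers move by +2.0 kcal/mol for the acetoxymethyl member and by -0.3 kcal/mol for the 4-pyridyl member between B3LYP/def2-SVP and B3LYP-D3(BJ)/def2-SVP; the gap between the two, counted as the 4-pyridyl member's barrier less the acetoxymethyl member's, changes from -2.7 kcal/mol to -5.0 kcal/mol, by 2.3 kcal/mol.

Among 30 counted pairs that 35 reactions of the class form, a barrier's move has a median size of 0.7 kcal/mol, a gap's move one of 0.6 kcal/mol, and eight of ten gaps move by no more than 1.1 kcal/mol; taken over the 21 pairs whose gap is called at B3LYP/def2-SVP: the same order at B3LYP-D3(BJ)/def2-SVP in 19, the other order in none, too close to call in 2; this pair is among those counted.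

Turning to a further pair of the class, the estimate of the gap at B3LYP-D3(BJ)/def2-SVP is the gap at B3LYP/def2-SVP, to within 1.1 kcal/mol in eight cases of ten; against a gap's 0.6 kcal/mol, a barrier's own median move is 0.7 kcal/mol: more, but not twice as much; these numbers leave aside how near either level comes to the truth.

Worked on this pair: a move of 2.3 kcal/mol, beyond the allowance of 1.1 kcal/mol; and the order stands: the lower barrier is the 4-pyridyl member's at B3LYP/def2-SVP and at B3LYP-D3(BJ)/def2-SVP.

How often such an estimate holds was counted on some computed cases of the class; for further cases it may hold less often.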